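The question: for the step `C1CC[CH:1]=[N+:6]([O-:4])C1.C/[CH:9]=[N:8]/C>>C[C@@H:9]1[O:4][N:6]2CCCC[C@@H:1]2[N:8]1C`, how far does the barrier differ from one level of theory to another?

Two bonds have to be made: C1-N8 forms and O4-C9 forms. Nothing breaks outright, but C1-N6 drops to a single bond and N8-C9 drops to a single bond. The step drawn here, read from left to right, is a 1,3-dipolar cycloaddition of a nitrone to an imine. At the saddle point the reacting atoms form a ring of five atoms, and the transition state is endo. The saddle point and the minima on both sides were optimised at B3LYP-D3(BJ)/def2-SVP, and every other level is a single point on those geometries. What does going to each other level do to the barrier? How high is the barrier at each level, and what is the reaction energy?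

For the numbers, energies are given in electronic energy at B3LYP-D3(BJ)/def2-SVP in the gas phase and a barrier is counted from the separated molecules, unless something else is named.

The first level to take keeps the basis set and differs in its functional part. Set against B3LYP-D3(BJ)/def2-SVP, B3LYP/def2-SVP//B3LYP-D3(BJ)/def2-SVP raises the barrier, counted from the separated molecules, by 8.4 kcal/mol; both barriers are in electronic energy in the gas phase. Next the basis set changes and the rest of the name stays. Set against B3LYP-D3(BJ)/def2-SVP, B3LYP-D3(BJ)/6-31G(d)//B3LYP-D3(BJ)/def2-SVP moves the barrier, counted from the separated molecules, by 0.3 kcal/mol: the two values count as about the same; both barriers are in electronic energy in the gas phase. A second functional comes in, first with the basis set of the geometry's own level. Set against B3LYP-D3(BJ)/def2-SVP, PBE0-D3(BJ)/def2-SVP//B3LYP-D3(BJ)/def2-SVP lowers the barrier, counted from the separated molecules, by 1.5 kcal/mol; both barriers are in electronic energy in the gas phase. The same functional then comes with a second basis set. Set against B3LYP-D3(BJ)/def2-SVP, PBE0-D3(BJ)/def2-TZVP//B3LYP-D3(BJ)/def2-SVP raises the barrier, counted from the separated molecules, by 2.9 kcal/mol; both barriers are in electronic energy in the gas phase. The last level has a third functional and a basis set of its own. Set against B3LYP-D3(BJ)/def2-SVP, ωB97X-D/6-311+G(d,p)//B3LYP-D3(BJ)/def2-SVP raises the barrier, counted from the separated molecules, by 4.4 kcal/mol; both barriers are in electronic energy in the gas phase.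

Now the barriers themselves, in the same order of levels, with the geometry's own level at the head. Keeping the structures of the saddle point and of the minima on both sides as B3LYP-D3(BJ)/def2-SVP gave them, the barrier in electronic energy above the separated molecules in the gas phase is 8.3 kcal/mol at B3LYP-D3(BJ)/def2-SVP, 16.7 kcal/mol at B3LYP/def2-SVP, 8.6 kcal/mol at B3LYP-D3(BJ)/6-31G(d), 6.8 kcal/mol at PBE0-D3(BJ)/def2-SVP, 11.2 kcal/mol at PBE0-D3(BJ)/def2-TZVP and 12.7 kcal/mol at ωB97X-D/6-311+G(d,p).

The reaction energies come in that order too. The step starts this series with a reaction energy of -24.6 kcal/mol in electronic energy between the separate, relaxed molecules of the two sides at B3LYP-D3(BJ)/def2-SVP in the gas phase. Second stands a reaction energy of -16.3 kcal/mol in electronic energy between the separate, relaxed molecules of the two sides at B3LYP/def2-SVP//B3LYP-D3(BJ)/def2-SVP in the gas phase. Third comes a reaction energy of -24.3 kcal/mol in electronic energy between the separate, relaxed molecules of the two sides at B3LYP-D3(BJ)/6-31G(d)//B3LYP-D3(BJ)/def2-SVP in the gas phase. The series goes on with a reaction energy of -31.4 kcal/mol in electronic energy between the separate, relaxed molecules of the two sides at PBE0-D3(BJ)/def2-SVP//B3LYP-D3(BJ)/def2-SVP in the gas phase. After that stands a reaction energy of -25.3 kcal/mol in electronic energy between the separate, relaxed molecules of the two sides at PBE0-D3(BJ)/def2-TZVP//B3LYP-D3(BJ)/def2-SVP in the gas phase. The series closes with a reaction energy of -25.4 kcal/mol in electronic energy between the separate, relaxed molecules of the two sides at ωB97X-D/6-311+G(d,p)//B3LYP-D3(BJ)/def2-SVP in the gas phase.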